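`CC/[CH:9]=[CH:2]\[CH:1]=[CH2:4].O=C[CH:8]=[CH2:7]`

Two bonds have to be made here: C4-C7 forms and C9-C8 forms. No bond is broken outright. Inside the diene `CC/[CH:9]=[CH:2]\[CH:1]=[CH2:4]`, C4-C1 drops to a single bond and C2-C9 drops to a single bond, while C1-C2 rises to a double bond. In the second molecule, `O=C[CH:8]=[CH2:7]`, C7-C8 drops to a single bond. The outcome as drawn is `CC[C@H:9]1[CH:2]=[CH:1][CH2:4][CH2:7][C@@H:8]1C=O`, a cyclohexene that carries an ethyl group on C9 and an aldehyde group on C8, two neighbouring ring carbons.

What does the arrangement look like at the top of the path? At the saddle point the reacting atoms form a ring of six atoms, the diene is s-cis, and the approach is endo. That structure, and the minima on both sides of it, were optimised at B3LYP-D3(BJ)/def2-SVP in the gas phase. All other levels named below are single points on those structures.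

A sceptic asks next what a barrier means before accepting any value for it. From where is it counted, in which kind of energy, and with which method? For this text, energies are given in electronic energy at B3LYP-D3(BJ)/def2-SVP in the gas phase, unless something else is named, and a barrier is counted from the separated molecules.

How high is the climb at the geometry's own level? The optimisation yields a 14.3 kcal/mol barrier in electronic energy above the separated molecules at B3LYP-D3(BJ)/def2-SVP in the gas phase. And what is released once both new bonds are closed? The same treatment returns a reaction energy of -43.6 kcal/mol in electronic energy between the separate, relaxed molecules of the two sides at B3LYP-D3(BJ)/def2-SVP in the gas phase.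

Is that barrier a property of the step, or of the method that produced it? The way to find out is to ask again with another method on the same structures. One such single point reports a 20.2 kcal/mol barrier in electronic energy above the separated molecules at M06-2X/def2-TZVP//B3LYP-D3(BJ)/def2-SVP in the gas phase. Against the geometry's own level, in electronic energy in the gas phase, the change from B3LYP-D3(BJ)/def2-SVP to M06-2X/def2-TZVP//B3LYP-D3(BJ)/def2-SVP raises the barrier, counted from the separated molecules, by 5.8 kcal/mol. For the product side the companion value is a reaction energy of -42.9 kcal/mol in electronic energy between the separate, relaxed molecules of the two sides at M06-2X/def2-TZVP//B3LYP-D3(BJ)/def2-SVP in the gas phase.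

What does a third method say of the same saddle point? Here the result is a 21.4 kcal/mol barrier in electronic energy above the separated molecules at ωB97M-V/def2-TZVP//B3LYP-D3(BJ)/def2-SVP in the gas phase, with a reaction energy of -44.8 kcal/mol in electronic energy between the separate, relaxed molecules of the two sides at ωB97M-V/def2-TZVP//B3LYP-D3(BJ)/def2-SVP in the gas phase. As for the difference, in electronic energy in the gas phase, the change from B3LYP-D3(BJ)/def2-SVP to ωB97M-V/def2-TZVP//B3LYP-D3(BJ)/def2-SVP raises the barrier, counted from the separated molecules, by 7.1 kcal/mol.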